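`c1ccc([C:3]#[N+:5][S-:4])cc1.C1CC1[CH:7]=[CH2:8]`

Both reactions start from the same molecule, `c1ccc([C:3]#[N+:5][S-:4])cc1`, with a phenyl group on C3 and the chain C3-N5-S4 as the reacting unit. In both, this unit adds across a carbon-carbon double bond between C7 and C8, and C8 remains a methylene end. Two bonds form in each reaction, C3-C8 and S4-C7. The cyclopropyl case is drawn as `c1ccc([C:3]#[N+:5][S-:4])cc1.C1CC1[CH:7]=[CH2:8]>>c1ccc([C:3]2=[N:5][S:4][C@@H:7](C3CC3)[CH2:8]2)cc1`. Each product holds a new five-membered ring.

The one change is the group on C7. The second partner is `C1CC1[CH:7]=[CH2:8]` in one member and `COB(OC)[CH:7]=[CH2:8]` in the other. The cyclopropyl group is a three-membered carbon ring; the dimethoxyboryl group is a boron atom bearing two methoxy groups. The group therefore sits directly on an atom of a new bond: S4-C7 forms at the carbon that carries it, while C3-C8 forms at the neighbouring carbon.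

Two questions are open. How high is the barrier in each member? And what is different at the two transition states? Throughout this discussion, unless something else is named, an energy here is an electronic energy at ωB97M-V/def2-TZVP on geometries from B3LYP-D3(BJ)/def2-SVP in the gas phase and a barrier is counted from the separated molecules. In the calculation, from the cyclopropyl member to the dimethoxyboryl member the barrier in electronic energy above the separated molecules at ωB97M-V/def2-TZVP//B3LYP-D3(BJ)/def2-SVP in the gas phase goes down by 6.3 kcal/mol, from 9.6 kcal/mol to 3.3 kcal/mol.

Now the transition states, for which charges are IAO charges and bond orders are Wiberg bond orders in the IAO basis, at B3LYP-D3(BJ)/def2-SVP. As computed, the transition state is early in both members. The bond to ask about at the outset is S4-C7, made at the substituted carbon, and then C3-C8, made at the methylene end. For these two bonds, and for the carbon C3, the two members are about the same in the C3-C8 distance, the S4-C7 distance and the charge on C3, all at the transition state.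

The contrast lies in the charges on the other reacting atoms. Consider C7, the atom that carries the group: the charge on C7 at the transition state of the dimethoxyboryl member, -0.26 e, is more negative than that at the transition state of the cyclopropyl member, -0.10 e. Its partner in the new bond is S4, and here the charge on S4 at the transition state of the dimethoxyboryl member, 0.05 e, is more positive than that at the transition state of the cyclopropyl member, 0.00 e. At the methylene end, the charge on C8 at the transition state of the dimethoxyboryl member, -0.28 e, is more positive than that at the transition state of the cyclopropyl member, -0.33 e.

The path ends at the products `c1ccc(C2=NS[C@@H](C3CC3)C2)cc1` and `COB(OC)[C@H]1CC(c2ccccc2)=NS1`, and for these two the reaction energy in electronic energy between the separate, relaxed molecules of the two sides at ωB97M-V/def2-TZVP//B3LYP-D3(BJ)/def2-SVP in the gas phase for the cyclopropyl member, -52.0 kcal/mol, and that for the dimethoxyboryl member, -52.5 kcal/mol, are about the same. The geometries themselves offer a second reading of the barrier, and there the barrier in electronic energy above the separated molecules at B3LYP-D3(BJ)/def2-SVP in the gas phase for the cyclopropyl member, 4.6 kcal/mol, is higher than that for the dimethoxyboryl member, -1.3 kcal/mol.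

Does the charge on S4 go along with the barrier in this pair?

In this pair the lower barrier in electronic energy above the separated molecules at ωB97M-V/def2-TZVP//B3LYP-D3(BJ)/def2-SVP in the gas phase goes with the more positive charge on S4 at the transition state.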